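Start with the groups at the reacting atoms, as the drawn reaction gives them: `C/[C:5]([CH3:7])=[CH:4]/[C:6](C)=[N:9]/c1ccc(C#N)cc1>>C[C:5](=[CH2:7])/[CH:4]=[C:6](/C)[NH:9]c1ccc(C#N)cc1`. The step drawn here, read from left to right, is a [1,5] sigmatropic shift of hydrogen from a methyl group, cis to the imine carbon and facing the lone pair of nitrogen, to the nitrogen of a 1-azadiene, giving a dienamine.

What do you have on the left? The reactant, `CC(C)=C/C(C)=N/c1ccc(C#N)cc1`, is an imine. Its nitrogen, N9, carries a benzene ring, and that ring bears a cyano group para to N9. The imine carbon, C6, bears a methyl group of its own. Next along the chain comes C4, double-bonded to C5, and C5 bears a second methyl group beside C7.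

And on the right? The product, `[CH2:7]=[C:5](C)/[CH:4]=[C:6](/C)[NH:9]c1ccc(C#N)cc1`, is the dienamine, one molecule again, built from the same set of atoms. Count along the chain from C7 as position one, through C5, C4 and C6, and you reach N9 at position five.

Which bonds to hydrogen change? H7-N9 forms, and H7-C7 breaks. How many hydrogens does each end hold? C7 holds three on the left and two on the right, where it is a methylene end. N9 holds none on the left and one on the right.

What happens along the chain between those two ends? Read it bond by bond. C7-C5 rises to a double bond. C5-C4 drops to a single bond. C4-C6 rises to a double bond. C6-N9 drops to a single bond, and N9 is an amine nitrogen bearing the ring and the former H7.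

Both reaction energies are taken between the reactant and the product, each at its lowest located minimum, the reactant side's energy being taken off the product side's; in this class one molecule becomes another; a single level serves throughout, B3LYP-D3(BJ)/def2-SVP in the gas phase, for geometries and harmonic frequencies too. The correction of this step is +1.2 kcal/mol: its reaction energy is 3.6 kcal/mol in electronic energy and 4.8 kcal/mol with zero-point energy. The correction is a change in zero-point energy, the energy that every vibration keeps even at absolute zero: no molecule is gained or lost here, so the correction reflects stiffer or softer vibrations, not more or fewer of them. For the 14,077 computed steps of whatever class in which one molecule becomes another, the largest with 26 non-hydrogen atoms, the median correction is 0.0 kcal/mol, four in five from -0.9 kcal/mol to +1.8 kcal/mol; for a step whose class is not counted, that gives: the electronic reaction energy as it stands, margin 1.8 kcal/mol. For the 71 steps counted in this class alone the correction has a median of +0.9 kcal/mol and spans +0.8 kcal/mol to +1.2 kcal/mol in four cases of five; this step's own correction lies at the upper end of that range. The reaction energy with zero-point energy of a further step of this class is estimated by its electronic reaction energy plus 0.9 kcal/mol, the margin being 0.3 kcal/mol, that range's farthest reach from its median; what the margin covers is the correction's spread, not the error of a reaction energy. Worked on this step, the rule by the count of molecules keeps 3.6 kcal/mol; computed: 4.8 kcal/mol; 1.2 kcal/mol apart, inside the count's margin of 1.8 kcal/mol. By the class's median, 3.6 kcal/mol plus 0.9 kcal/mol, the estimate for this step is 4.5 kcal/mol: a gap of 0.3 kcal/mol to the computed 4.8 kcal/mol, inside the class's margin of 0.3 kcal/mol; of the two the class's rule lands nearer.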